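`CC(C)/[CH:9]=[CH:5]/[CH2:2][N+:3](C)(C)[O-:6]>>CC(C)[C@H:9]([CH:5]=[CH2:2])[O:6][N:3](C)C`

`C[N+:3](C)([O-:6])[CH2:2]/[CH:5]=[CH:9]/C1CC1>>C[N:3](C)[O:6][C@@H:9](C1CC1)[CH:5]=[CH2:2]`

The two reactions drawn here belong to one class: read from left to right, each is a [2,3]-Meisenheimer rearrangement of an allylic amine oxide.

The two structures differ at one place, the group on C9: an isopropyl group in the isopropyl member, the first reaction drawn, and a cyclopropyl group in the cyclopropyl member, the second. The isopropyl group is joined to C9 through a carbon that also carries two methyl groups. The cyclopropyl group is a ring of three carbons. C9 is itself a reacting atom: the changed group sits directly on an atom that gains a bond. The rest of each reactant is the same. N3 carries two methyl groups, the oxygen O6 and the methylene carbon C2; it has a positive formal charge and O6 a negative one. C2 is joined to C5, and C5 is double-bonded to C9, with the chain trans across that double bond. In both reactions C9-O6 forms and C2-N3 breaks. C9-C5 drops to a single bond and C5-C2 rises to a double bond. Each product has O6 bonded to N3 and C9, both formal charges are gone, and N3 keeps its two methyl groups. C9 carries its group, a hydrogen and a vinyl unit made of C5 and C2, and it is drawn as a stereocentre.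

The barriers are given in electronic energy, in the gas phase; at 1.0 kcal/mol or less a gap counts as too close to call; the zero of both barriers is the reactant at its lowest located minimum; one set of geometries, from B3LYP-D3(BJ)/def2-SVP, serves both levels.

The isopropyl member's barrier stands at 22.9 kcal/mol and the cyclopropyl member's at 21.9 kcal/mol at M06-2X/def2-TZVP: the two lie 1.0 kcal/mol apart, too close to call.

The barriers at ωB97M-V/def2-TZVP are 21.2 kcal/mol for the isopropyl member and 20.1 kcal/mol for the cyclopropyl member, a gap of 1.1 kcal/mol with the cyclopropyl member as the lower.

From M06-2X/def2-TZVP to ωB97M-V/def2-TZVP the isopropyl member's barrier moves by -1.7 kcal/mol and the cyclopropyl member's by -1.8 kcal/mol; the gap, the cyclopropyl member's barrier less the isopropyl member's, goes from -1.0 kcal/mol to -1.1 kcal/mol: a move of 0.1 kcal/mol.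

Among 128 counted pairs that 81 reactions of the class form, the sizes of the moves have these medians: 1.5 kcal/mol for a barrier, 0.2 kcal/mol for a gap; for eight of ten gaps the move is 1.0 kcal/mol or less; 80 of the pairs have a gap that is called at M06-2X/def2-TZVP: at ωB97M-V/def2-TZVP the order is kept in 77 of these, turned round in none and too close to call in 3; this pair is among those counted.

If a further pair of this class is in question, the gap at M06-2X/def2-TZVP carries over to ωB97M-V/def2-TZVP as it is, within 1.0 kcal/mol in eight cases of ten; a barrier by itself moves by 1.5 kcal/mol in the median, at least twice as far as a gap (0.2 kcal/mol); what is counted is what the change of level does to a pair's gap, not the error of either level.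

With 0.1 kcal/mol, the move of this pair's gap lies within the allowance of 1.0 kcal/mol; at M06-2X/def2-TZVP the two are too close to call; at ωB97M-V/def2-TZVP the cyclopropyl member has the lower barrier.

How often such an estimate holds was counted on some computed cases of the class; for further cases it may hold less often.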